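Which bonds change in the step `COC(=O)O[C:6](=[CH2:3])[CH2:9][O:2][S@@:4](C)=O>>COC(=O)O[C:6]([CH2:3][S@:4](C)(=O)=[O:2])=[CH2:9]`, and where does this step stand in its class?

On the left, C6 carries a methyl carbonate group through an oxygen and stands between two carbons: C3, a methylene end joined to it by a double bond, and C9, a methylene group bearing O2. The carbonyl carbon of the carbonate bears a doubly bonded oxygen and a methoxy group. O2 links C9 to S4, and S4 carries a methyl group and one doubly bonded oxygen; its configuration is drawn as defined.

The step drawn here, read from left to right, is a [2,3] rearrangement of an allyl sulfinate to an allyl sulfone.

The right side is an allyl sulfone: S4 carries a methyl group and two doubly bonded oxygens, O2 being one of them, and its fourth bond goes to C3. C3 is there a methylene group between S4 and C6, and C9 is the methylene end. The new bond is C3-S4, between the sulfur and the carbon that was the methylene end on the left. The bond that is gone is C9-O2, and on the right O2 has no bond to carbon. C3-C6 drops to a single bond. C6-C9 rises to a double bond. O2-S4 rises to a double bond.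

The geometries come from B3LYP-D3(BJ)/def2-SVP and stay the same at both levels; the comparison is of electronic energies in the gas phase; by reaction energy is meant the difference between the reactant and the product, each at its lowest located minimum. From M06-2X/def2-TZVP to ωB97M-V/def2-TZVP this step's reaction energy goes from -9.3 kcal/mol to -11.4 kcal/mol; that is a shift of -2.1 kcal/mol. Among the 97 steps counted for this class, the same change of level shifts the reaction energy by -2.1 kcal/mol in the median, by -2.4 kcal/mol to -1.8 kcal/mol in eight of ten; this step, one of those counted, lies inside that span. On a further step of the class, its reaction energy at M06-2X/def2-TZVP less 2.1 kcal/mol stands for the one at ωB97M-V/def2-TZVP, usually to within 0.3 kcal/mol, as far as that span reaches from the median; such a margin covers the move from one level to the other and says nothing of the error left at the second. Worked on this step, -9.3 kcal/mol less 2.1 kcal/mol makes -11.4 kcal/mol: the value at ωB97M-V/def2-TZVP, to the tenth.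

How often such an estimate holds was counted on some computed cases of the class; for further cases it may hold less often.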